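Every bond stays in place across this step, and the start and the end share a single drawing: `c1c(-c2nc3ccccc3n2C2CC[N:8](CC2)[C:1]2([CH2:7][CH2:4][CH2:2][CH2:3][CH2:5]2)[CH2:6]O)ccc(c1Cl)F`. No bond forms or breaks: this is a cyclohexane ring passing out of its chair. The moving atoms are the ring carbons C1, C5, C3, C2, C4 and C7, and we walk round them in that order, from C1-C5 through to C7-C1. The energies and geometries were computed with the neural network potential OrbMol v2. On the board we mark C1 and C2 first, as C2 sits across the ring from C1. C1 is the only ring carbon with substituents, and the other ring carbons carry hydrogens alone. At C1 we find a hydroxymethyl arm, attached through C6, and a piperidine ring, attached through its nitrogen N8. The carbon opposite N8 in that piperidine holds a benzimidazole through a ring nitrogen, and the benzimidazole bears a phenyl ring with fluorine and chlorine on neighbouring carbons. All of this hangs from C1 on the bond C1-N8.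

The drawing leaves the shape open, and we put that as questions. How do C6 and N8 stand on C1 at the start? In the chair, C6 on C1 is axial and N8 on C1 is equatorial. Is this chair the lower of the pair? Whether this chair is the lower of the two was not computed. Where does the ring go when it leaves? The ring starts as a chair and ends as a twist-boat. How much pucker does the ring hold along the way? The total pucker of the ring moves from 0.55 Å through 0.58 Å in the transition structure to 0.80 Å. The potential was built to copy ωB97M-V in def2-TZVPD. What does the crossing cost, and where does it leave the ring? Counting starts at the starting form, in gas-phase electronic energy, except where stated. The ring takes a climb of 9.6 kcal/mol in electronic energy to the saddle point, and the same crossing carries a free energy barrier of 10.2 kcal/mol at 298 K (low modes after Grimme). The path started from one starting conformer. The end lies 3.1 kcal/mol above the start in electronic energy. The twist-boat faces a return barrier of 6.5 kcal/mol in electronic energy. The free energy of the step at 298 K comes to 3.5 kcal/mol. Our walk stops here, with the ring in the twist-boat. The opposite chair lies beyond this step and was not calculated.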